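A: We begin at the reactant end, with the reaction as drawn: `CCOC(=O)[C:4]1=[CH:6][S:8][C:9](C)(C)[CH:2]=[CH:3]1>>CCOC(=O)/[C:4]([CH:6]=[S:8])=[CH:3]/[CH:2]=[C:9](C)C`

B: What does the left side hold?

A: A ring of six atoms. Going round it, we meet S8, C6, C4, C3, C2, C9, and then S8 again. C9 is the saturated carbon and bears two methyl groups, C4 bears the ester group, and C6, C3 and C2 each carry one hydrogen. C4-C6 and C2-C3 are drawn double.

B: And the right side?

A: An open chain, with the atoms in the order S8, C6, C4, C3, C2, C9 and the ester group still on C4. S8-C9 breaks, and that is the one bond drawn as broken.

B: So sulfur is left on C6 alone?

A: Yes, S8 is bonded to C6 alone on the right, and C9 closes the chain with its two methyl groups. S8-C6, C3-C4 and C9-C2 each rise to a double bond, while C4-C6 and C2-C3 each drop to a single bond.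

A: The step drawn here, read from left to right, is a six-electron ring opening of a 2H-thiopyran, in which the bond from sulfur to the saturated ring carbon breaks, to an open-chain thiocarbonyl compound with a cis middle double bond.

B: What conventions do we use for the numbers?

A: What follows is electronic energy at B3LYP-D3(BJ)/def2-SVP in the gas phase wherever nothing else is named, with each barrier counted from the minimum at the reactant end of the path. In addition, charges are IAO charges and bond orders are Wiberg bond orders in the IAO basis.

B: S8-C9 is the bond to watch, then. How long is it at the start of the stretch, and where does the energy stand?

A: 1% into the stretch of the path in which the bonds change, the electronic energy at B3LYP-D3(BJ)/def2-SVP in the gas phase stands at 4.6 kcal/mol above the minimum at the reactant end of the path; S8-C9 is 2.00 Å long (bond order 0.89). Along the path the bonds change in one stage.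

B: Where on the path is S8-C9 half changed?

A: S8-C9 is half changed at 51% of the stretch of the path in which the bonds change.

B: Where does the transition state lie?

A: The transition state comes at 75% of that stretch.

B: How long is S8-C9 at that point?

A: 75% into the stretch of the path in which the bonds change, the electronic energy at B3LYP-D3(BJ)/def2-SVP in the gas phase stands at 23.0 kcal/mol above the minimum at the reactant end of the path; S8-C9 is 2.75 Å long (bond order 0.22).

B: How far has the bond change come there?

A: Judged by how far the bond change has come at the transition state, 80% (under 40% early, over 60% late), the transition state is late; the per cent of the stretch says where it lies on the way, which is another measure.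

B: How high is the climb?

A: The calculation finds a 23.0 kcal/mol barrier at B3LYP-D3(BJ)/def2-SVP in the gas phase, in electronic energy, above the minimum at the reactant end of the path. Beside it stands a 30.8 kcal/mol barrier at ωB97M-V/def2-TZVP//B3LYP-D3(BJ)/def2-SVP in the gas phase, in electronic energy, above the minimum at the reactant end of the path.

B: And S8-C9 at the last point of the stretch?

A: 100% into the stretch of the path in which the bonds change, the electronic energy at B3LYP-D3(BJ)/def2-SVP in the gas phase stands at 22.2 kcal/mol above the minimum at the reactant end of the path; S8-C9 is 2.97 Å long (bond order 0.08). For the step as a whole, the calculation has a reaction energy of 20.6 kcal/mol at B3LYP-D3(BJ)/def2-SVP in the gas phase, in electronic energy, between the minima at the two ends of the path.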